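`C/[N+:1]([CH2-:2])=[CH:6]/c1ccccc1.C[C:3]#[C:9]Br`

Nitrogen N1 in `[CH2-:2]/[N+:1](C)=[CH:6]\c1ccccc1` carries a methyl group and stands between two carbons: C2, a bare methylene end with a formal negative charge, and C6, which bears one hydrogen and a phenyl group. Its partner `C[C:3]#[C:9]Br` has a methyl group on C3 and a bromine on C9. The reaction as drawn is `C/[N+:1]([CH2-:2])=[CH:6]/c1ccccc1.C[C:3]#[C:9]Br>>C[N:1]1[CH2:2][C:3](C)=[C:9](Br)[C@H:6]1c1ccccc1`. C6-C9 and C2-C3 form and close a five-membered ring. C6-N1 drops to a single bond, and C9-C3 drops to a double bond. The second member, `[CH2-:2]/[N+:1](C)=[CH:6]\C(C)C`, carries an isopropyl group on C6 in place of the phenyl group, and the alkyne partner stays the same. The varied group sits directly on C6, an atom that gains a bond.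

From the structures one would expect the phenyl ring on C6 to be conjugated with the three-atom pi system and to stabilize the reactant. The forecaster reasoned that C6 would begin to pyramidalize at the transition state and that the ring would turn partly out of conjugation and give up part of that stabilization. An isopropyl group should do none of this and should leave a localized and highly reactive dipole. Any cost from its branching should stay smaller than the conjugative cost of the phenyl ring. The forecaster concluded that the isopropyl member would have the lower barrier, and it guessed a figure for the gap to the phenyl member.

Unless something else is named, barriers are counted from the separated molecules and given in electronic energy, in the gas phase, at ωB97M-V/def2-TZVP//B3LYP-D3(BJ)/def2-SVP. The blind forecast that the isopropyl member would have the lower barrier holds: the barrier in electronic energy above the separated molecules at ωB97M-V/def2-TZVP//B3LYP-D3(BJ)/def2-SVP in the gas phase for the isopropyl member, 1.0 kcal/mol, is lower than that for the phenyl member, 2.4 kcal/mol. On the size of the effect, the blind forecast of 2.5 kcal/mol for the gap by which the isopropyl member would lie below the other, both barriers taken in electronic energy above the separated molecules at ωB97M-V/def2-TZVP//B3LYP-D3(BJ)/def2-SVP in the gas phase, came out 1.1 kcal/mol too large, which counts as a hit. In the calculation, the barrier in electronic energy above the separated molecules at ωB97M-V/def2-TZVP//B3LYP-D3(BJ)/def2-SVP in the gas phase of the isopropyl member lies 1.4 kcal/mol below that of the phenyl member. For comparison, the barrier in electronic energy above the separated molecules at B3LYP-D3(BJ)/def2-SVP in the gas phase for the isopropyl member, -2.1 kcal/mol, is lower than that for the phenyl member, -0.1 kcal/mol.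

Now the transition states. The charges are IAO charges and the bond orders are of Wiberg's kind, in the IAO basis, at B3LYP-D3(BJ)/def2-SVP. The bond to ask about is C6-C9, which forms at the carbon bearing the varied group, and beside it C2-C3 at the methylene end. At the transition state of the phenyl member, C2-C3 and C6-C9 are about equally far along, and C6-C9 and C2-C3 are about equally far along at the transition state of the isopropyl member. The transition state is early in both members. The two members are about the same in the mean share of their change in bond order that the two forming bonds have made, the charge on C6, the charge on C9, the charge on C3 and the synchronicity, all at the transition state. Beyond the transition state, the paths run to `CC1=C(Br)[C@@H](c2ccccc2)N(C)C1` and `CC1=C(Br)[C@@H](C(C)C)N(C)C1`, and the reaction energy in electronic energy between the separate, relaxed molecules of the two sides at ωB97M-V/def2-TZVP//B3LYP-D3(BJ)/def2-SVP in the gas phase for the phenyl member, -92.4 kcal/mol, is higher than that for the isopropyl member, -94.3 kcal/mol.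

One reacting atom remains. C2 stands two bonds away from C6, across N1. The charge on C2 at the transition state of the phenyl member, -0.28 e, is more positive than that at the transition state of the isopropyl member, -0.34 e. Does the charge on C2 at the transition state go along with the barrier here?

In this pair the lower barrier in electronic energy above the separated molecules at ωB97M-V/def2-TZVP//B3LYP-D3(BJ)/def2-SVP in the gas phase goes with the more negative charge on C2 at the transition state.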